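What could the forecaster see, and what was hidden? It saw the two reactants, `C[CH:1]=[O:3]` and `C=C(C)[N:2]=[CH2:7]`, and the single product `C=C(C)[NH:2][CH2:7]/[O+:3]=[C-:1]/C`. It was told which bonds change, and nothing else. No length, no energy and no bond order of the saddle point was in view.

The drawn structures say this much to anyone. N2-H1 forms and C7-O3 forms, while C1-H1 breaks. C7-N2 drops to a single bond. In the product C1 carries a formal negative charge and O3 a formal positive one. The reacting atoms C1, O3, C7, N2 and H1 make a ring of five atoms at the transition state.

What has to be known to guess a barrier from that? The forecaster mistakenly held that the product has given up its carbonyl pi bond (as drawn, C1-O3 stays double and the pi bond lost is the imine's), and reasoned that the product should therefore be a costly species. It expected the two new sigma bonds to recover only part of that cost. A step with such a costly product should, it argued, have a transition state that looks like the product, and it guessed a late one. For the height, the forecaster judged the hydrogen on C1 to be non-acidic and the carbonyl oxygen to be a weak nucleophile. It thought the methylene carbon of the imine only moderately electrophilic. It expected the small ring to force a bent hydrogen transfer. It expected only slight help from the isopropenyl group on N2. The barrier should then, in the forecaster's view, stand clearly above the reaction energy.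

And the geometry? The forecaster reasoned that electron density must build up on N2 to make it basic enough to take H1, so C7-O3 should be largely made and only somewhat stretched beyond an ether-like single bond. The hydrogen was expected to be past the middle, closer to N2 than to C1, but not at the distance of a finished amine.

The energies are electronic energies at B3LYP-D3/TZVP in the gas phase, each side as the set optimised it, each molecule on its own: the energies and the saddle point come from the RGD1 data set, which assigned the saddle point to this reaction with a trained classifier and reports no path followed from it at a DFT level. Ours are the bond orders (Wiberg, IAO basis) and the IAO charges, at B3LYP-D3(BJ)/def2-SVP on the set's geometries.

Where does the hydrogen stand at the saddle point? The optimised structure has an N2-H1 distance of 1.07 Å at the transition state. The forecast of 1.25 Å for N2-H1 came out 0.18 Å too long. The bond it leaves needs a number too, and the same structure shows a C1-H1 distance of 1.88 Å.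

How close has the oxygen come to the methylene carbon? The calculation finds a C7-O3 distance of 1.94 Å. On this second length, the forecast of 1.55 Å for C7-O3 came out 0.39 Å too short.

Lengths alone do not say how much bonding there is. What do the bond orders give? The bond order of N2-H1 at the transition state, 0.71, is larger than that of C7-O3, 0.45. For the breaking bond there is a bond order of 0.19 for C1-H1 at the transition state. The two bonds that only change their order stand at a bond order of 1.75 for C1-O3 (drawn double in both reactant and product, so its change is in the computed order alone) and a bond order of 1.34 for C7-N2.

How far has each bond come, as a share of its own change? N2-H1 has made 81% of its change in bond order, and C1-H1 has made 82% of its change in bond order. For the carbon-oxygen bond, C7-O3 has made 53% of its change in bond order. At the transition state, C7-O3 is less advanced than N2-H1. On average the three forming and breaking bonds stand at 72% of their change in bond order at the transition state. As to the look of the saddle point, the blind forecast that the transition state would be late holds: the transition state is late.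

What remains is the energy. How costly is the product? The computed answer is a 32.3 kcal/mol reaction energy. What keeps the product from going back? The back reaction has a reverse barrier of 7.8 kcal/mol above the product. How high is the forward climb? It comes out as a barrier above the separate reactants that comes to 40.1 kcal/mol. The blind forecast of 65.0 kcal/mol for the barrier came out 24.9 kcal/mol too high.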